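How far apart do the two kinds of calculation put the barrier of this step, and what should I allow for on a next step of its class?

Start with what sits at the reacting atoms in `C/[CH:4]=[C:9](\C)O[C:5](=O)[NH:8]C>>C[C@@H:4]([C@:9]1(C)O[C:5]1=O)[NH:8]C`: C4 bears a methyl group and a hydrogen, C9 a methyl group and the oxygen that links it to C5, C5 a carbonyl oxygen as well, and N8 a hydrogen and a methyl group. A class here gathers steps in which the same bonds change; in this step a carbon-carbon bond forms, a carbon-nitrogen bond forms, a carbon-nitrogen bond breaks and a carbon-carbon double bond becomes a single bond; its fellow members are steps that start from one molecule, from two public data sets, recomputed here. The class takes in which changing bonds share an atom and leaves out all else in a structure; in size the members go up to 10 non-hydrogen atoms.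

The reactant is one open-chain molecule, an enol carbamate: C4 and C9 share the double bond, and N8 is the carbamate nitrogen on C5. In the step, C5-N8 breaks. N8-C4 forms, which puts the nitrogen on the other carbon of the old double bond. C5-C9 forms, and C9-C4 drops to a single bond. At the saddle point, C4, C9, C5 and N8 make up a ring of four atoms. The product holds a new three-membered lactone ring of C9, the ester oxygen and C5. C5 now bears the ring oxygen, the carbonyl oxygen and C9, while C4 bears the methylamino group, a methyl group, a hydrogen and C9.

Gas phase, electronic energies, barriers from the minimum at the reactant end of the path; the geometries come from B3LYP-D3(BJ)/def2-SVP. At B3LYP-D3(BJ)/def2-SVP this step's barrier is 79.0 kcal/mol, at ωB97M-V/def2-TZVP 78.7 kcal/mol: a move by -0.3 kcal/mol. The 182 steps of its class computed alike show -1.7 kcal/mol in the median for that change, eight of ten between -3.8 kcal/mol and +2.4 kcal/mol: this step lies inside that span. The class's median move, -1.7 kcal/mol, is smaller than the allowance, so it is the allowance that counts; what carries over to a next step computed alike is the barrier at B3LYP-D3(BJ)/def2-SVP plus the class's median, with an allowance of 4.1 kcal/mol, as an estimate of the barrier at ωB97M-V/def2-TZVP: eight of ten or more of the counted steps lay inside. Taken as it is, this step's barrier at B3LYP-D3(BJ)/def2-SVP misses the one at ωB97M-V/def2-TZVP by 0.3 kcal/mol; with the median added the sum reads 77.3 kcal/mol and misses by 1.4 kcal/mol: within the allowance; for this one step adding the median widens the miss. This step belongs to the 182 steps counted.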